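Let us begin with what sits on the reacting atoms in the drawing: `COC(=O)C[N+:6](=[CH2:8])[O-:2].FC(F)(F)C(F)(F)[CH:9]=[CH2:1]>>COC(=O)C[N:6]1[CH2:8][C@H:9](C(F)(F)C(F)(F)F)[CH2:1][O:2]1`. N6 carries O2, the methylene end C8, and a further methylene that leads to the methyl ester group. C8 bears only hydrogens. On the alkene, C9 carries the pentafluoroethyl group, and C1 is a bare methylene end.

As drawn, from left to right, this step is a 1,3-dipolar cycloaddition of a nitrone to an alkene.

Two bonds form, C8-C9 and O2-C1, and C8-N6 and C9-C1 each drop to a single bond. The product ring has five atoms: N6, C8, C9, C1 and O2.

How high should the climb be? The forecaster reasoned that the pentafluoroethyl group made the alkene electron-poor. It reasoned that a high-lying filled orbital of the nitrone could engage a low-lying empty orbital of the alkene. That pairing should keep the barrier below that of a plain alkene. The forecaster judged the forming bonds to be unhindered because C8 carried no substituent. For the end of the path, the forecaster reasoned that two pi bonds were traded for two sigma bonds. It concluded that the step should be clearly exothermic, and it expected the pentafluoroethyl group to add some driving force.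

Now we need an energy scale, and here the level is ωB97M-V/def2-TZVP//B3LYP-D3(BJ)/def2-SVP in the gas phase, energies are told in electronic energy and a barrier is measured from the separated molecules, save where something else is named. The endo transition state has a barrier of 6.6 kcal/mol at ωB97M-V/def2-TZVP//B3LYP-D3(BJ)/def2-SVP in the gas phase, in electronic energy, above the separated molecules. The blind forecast of 14.0 kcal/mol for the barrier in electronic energy above the separated molecules at ωB97M-V/def2-TZVP//B3LYP-D3(BJ)/def2-SVP in the gas phase lies 7.4 kcal/mol over the calculated value.

Let us walk this same saddle point through the kinds of energy. Zero-point energy comes in with a barrier of 8.1 kcal/mol at ωB97M-V/def2-TZVP//B3LYP-D3(BJ)/def2-SVP in the gas phase, in electronic energy with zero-point energy, above the separated molecules. Enthalpy gives a barrier of 7.5 kcal/mol at ωB97M-V/def2-TZVP//B3LYP-D3(BJ)/def2-SVP in the gas phase, in enthalpy, above the separated molecules. Free energy brings a barrier of 21.3 kcal/mol at ωB97M-V/def2-TZVP//B3LYP-D3(BJ)/def2-SVP in the gas phase, in free energy (harmonic, 1 atm), above the separated molecules. With the low modes treated apart, we write down a barrier of 22.3 kcal/mol at ωB97M-V/def2-TZVP//B3LYP-D3(BJ)/def2-SVP in the gas phase, in free energy (low modes after Grimme, 1 atm), above the separated molecules.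

The standard state of a free energy for dissolved species is the reference concentration at which every species is counted, a molar concentration in place of a fixed gas pressure. On that footing, the calculation reaches a barrier of 19.4 kcal/mol at ωB97M-V/def2-TZVP//B3LYP-D3(BJ)/def2-SVP in the gas phase, in free energy (harmonic, 1 M), above the separated molecules. The low-mode treatment then yields a barrier of 20.4 kcal/mol at ωB97M-V/def2-TZVP//B3LYP-D3(BJ)/def2-SVP in the gas phase, in free energy (low modes after Grimme, 1 M), above the separated molecules.

Now to where the step leads. The step ends with a -33.3 kcal/mol reaction energy at ωB97M-V/def2-TZVP//B3LYP-D3(BJ)/def2-SVP in the gas phase, in electronic energy, between the minima at the two ends of the path. The geometry functional gives a -28.1 kcal/mol reaction energy at B3LYP-D3(BJ)/def2-SVP in the gas phase, in electronic energy, between the minima at the two ends of the path. The step also shows a -38.4 kcal/mol reaction energy at ωB97M-V/def2-TZVP//B3LYP-D3(BJ)/def2-SVP in the gas phase, in electronic energy, between the separate, relaxed molecules of the two sides. On the end of the path, the blind forecast of -27.0 kcal/mol for the reaction energy in electronic energy between the separate, relaxed molecules of the two sides at ωB97M-V/def2-TZVP//B3LYP-D3(BJ)/def2-SVP in the gas phase lies 11.4 kcal/mol over the calculated value.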